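`[CH:9]#[N+:3][CH2-:1].FC(F)(F)Oc1ccc([C:6]#[N:2])cc1`

Which bonds have to be made and broken here, C9-C6 and C1-N2 or others, in `[CH:9]#[N+:3][CH2-:1].FC(F)(F)Oc1ccc([C:6]#[N:2])cc1>>FC(F)(F)Oc1ccc([C:6]2=[N:2][CH2:1][N:3]=[CH:9]2)cc1`?

As drawn, from left to right, this step is a 1,3-dipolar cycloaddition of a nitrile ylide to a cyano group.

What is the first molecule? It is a chain of three heavy atoms, C9, N3 and C1. C9 bears one hydrogen and a triple bond to N3. N3 carries the formal positive charge and a single bond to C1. C1 is a methylene end with the formal negative charge.

What is the second molecule? Its cyano group, C6 triple-bonded to N2, stands on a benzene ring through C6. In the para position on that ring stands a trifluoromethoxy group, whose oxygen links the ring to a carbon bearing three fluorines.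

Which atoms form the new bonds? C9-C6 forms between the hydrogen-bearing end of the chain and the cyano carbon. C1-N2 forms between the methylene end of the chain and the cyano nitrogen.

Which bonds break? None is drawn as breaking. C6-N2 drops to a double bond, and the carbon-nitrogen triple bond at C9 drops to a double bond as well.

What is new in the product? A five-membered ring now holds C6, N2, C1, N3 and C9. C1 stands between the two ring nitrogens, C6 bears the aryl ring, C9 bears its hydrogen, and the formal charges are gone.

In the steps of this class two molecules meet at the saddle point; either barrier is a height above the separated molecules; energies, harmonic frequencies and geometries are from B3LYP-D3(BJ)/def2-SVP, each gas ideal, 1 atm, 298.15 K. To the electronic barrier are added the changes in zero-point energy and thermal enthalpy and the entropy term, which is minus the temperature times the change in entropy. This step's barrier goes from 6.0 kcal/mol in electronic energy to 19.3 kcal/mol in free energy: by +13.3 kcal/mol. +12.4 kcal/mol is the entropy term by itself: where two molecules moved and turned freely, one unit does so at the saddle point, and the rest has become vibration. Four in five of 34 counted steps of the class show a correction from +12.7 kcal/mol to +14.2 kcal/mol, median +13.3 kcal/mol; this step's correction lies inside that range. With only the electronic barrier of a further step in hand: add 13.3 kcal/mol, keep 0.9 kcal/mol as margin; at least four of five counted steps lay inside. 6.0 kcal/mol plus 13.3 kcal/mol makes 19.3 kcal/mol; computed: 19.3 kcal/mol; the gap, 0.0 kcal/mol, lies inside the margin.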